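On the board we have `n1c2cc[n:3]cc2nc(-c2nccnc2)n1.[Br:6][CH2:2]c1ccc(F)cc1>>n1c(-c2nccnc2)nc2c(cc[n+:3]([CH2:2]c3ccc(F)cc3)c2)n1.[Br-:6]`. The forecaster reasoned that N3 would attack C2 from the back and push out bromide. It reasoned that two neutral molecules would become a cation and an anion, and it thought nothing would stabilise that separation of charge. The forecaster judged N3 a poor nucleophile. It argued that the fused triazine ring and the pyrazinyl group would leave the lone pair much less basic than that of simple pyridine. The forecaster thought the large ring system could spread the developing positive charge, and it reasoned that this would partly offset the weak lone pair. It judged the benzylic carbon a favourable electrophile and bromide a good leaving group. The forecaster inferred an electronic barrier from the separated molecules, and it assumed that joining two molecules into one would add a further free-energy cost. The forecaster reasoned that the weak nucleophile and the unrelieved separation of charge would both push the transition state toward the product side. It pictured C2-Br6 as stretched and N3-C2 as partly formed.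

Let us now put the structures beside the calculation. On the board, N3-C2 forms and C2-Br6 breaks. The change drawn is a displacement of halide from an alkyl halide by the ring nitrogen of a pyridine-type heteroarene. Both geometries and energies are those of the neural network potential OrbMol v2. For our energies, numbers mean gas-phase free energy (low modes treated after Grimme, 298 K, 1 atm), measured from the separate molecules, except where stated.

We ask how high the step stands, and the computation returns a 41.7 kcal/mol barrier. The blind guess of 33.0 kcal/mol for the barrier came out 8.7 kcal/mol too low. The barrier is that of a single initial conformer.

We turn now to the shape of the saddle point, where the three reacting atoms give N3-C2-Br6 at 163° in the transition structure. For how far each bond has changed, bond orders (Wiberg) and charges stem from GFN2-xTB. On the board we write N3-C2 with a bond order of 0.50 at the saddle and C2-Br6 with a bond order of 0.28.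

The carbon-bromine bond gives us two numbers to set side by side. We write down C2-Br6 measuring 1.96 Å in the path's first minimum. Beside it we write C2-Br6 measuring 2.63 Å in the transition structure. The guess of 2.52 Å for C2-Br6 proved 0.11 Å too short.

For the new bond we write down N3-C2 measuring 1.50 Å at the product end. Beside it stands N3-C2 measuring 1.88 Å in the transition state. The forecast of 2.02 Å for N3-C2 proved 0.14 Å too long. The potential imitates ωB97M-V with def2-TZVPD.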